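Which bonds between the labelled atoms are made and which change in `C[C:8]#[N+:3][O-:1].C/[CH:5]=[N:6]/C>>C[C:8]1=[N:3][O:1][C@@H:5](C)[N:6]1C`, and what does the barrier of this step come to in two kinds of calculation, beside the other steps of its class?

C8-N6 and O1-C5 are the two bonds that form, and no bond breaks outright. As drawn, from left to right, this step is a 1,3-dipolar cycloaddition of a nitrile oxide to an imine.

The nitrile oxide `C[C:8]#[N+:3][O-:1]` brings a chain of three reacting atoms, C8, N3 and O1, with a methyl group on C8. C8 is joined to N3 by a triple bond, N3 carries a formal positive charge, O1 carries a formal negative charge, and O1 has no other bond. The imine `C/[CH:5]=[N:6]/C` brings two reacting atoms, C5 and N6, joined by a double bond. C5 bears a methyl group and a hydrogen, N6 bears a methyl group, and the two methyl groups are drawn trans across that double bond.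

The carbon end of the nitrile oxide, C8, joins the imine nitrogen N6, and its oxygen end, O1, joins the imine carbon C5. N6-C5 drops to a single bond. C8-N3 is a triple bond in the reactant and a double bond in the product. The link between N3 and O1 is drawn as a single bond on both sides, and the formal charges on N3 and O1 are absent from the product. No hydrogen passes from one partner to the other.

New in the product is a ring of five atoms: C8, N3, O1, C5 and N6. C5 now bears O1, N6, its methyl group and its hydrogen, four different groups, and is drawn as a stereocentre of one configuration. N6 now bears three carbon atoms: C5, C8 and its methyl carbon.

Counted from the separated molecules: electronic energies, gas phase, geometries from B3LYP-D3(BJ)/def2-SVP throughout. +2.4 kcal/mol: by so much this step's barrier moves from B3LYP-D3(BJ)/def2-SVP, 8.0 kcal/mol, to B3LYP-D3(BJ)/def2-TZVP, 10.4 kcal/mol. Of its class 50 steps are computed alike: for them that move has a median of +3.1 kcal/mol, and eight of ten lie between +2.0 kcal/mol and +4.2 kcal/mol: this step lies inside that span. For a next step of this class computed alike: add the class's median to the barrier at B3LYP-D3(BJ)/def2-SVP and allow for 1.1 kcal/mol: in eight of ten or more of these steps the sum lay that near the barrier at B3LYP-D3(BJ)/def2-TZVP. For this step the sum is 11.1 kcal/mol and the barrier at B3LYP-D3(BJ)/def2-TZVP 10.4 kcal/mol: 0.7 kcal/mol apart, within the allowance; without the median added the miss is 2.4 kcal/mol; this step is one of the 50 steps counted.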